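Next to the reacting atoms of `C/C(OC(C)(C)C)=[C:3]1/[CH2:4][C:2](=O)[O:5]1` stand a carbonyl oxygen on C2, two hydrogens on C4 and, on the carbon doubly bonded to C3 outside the ring, a methyl group and a tert-butoxy group. Drawn with its labels, the step is `C/C(OC(C)(C)C)=[C:3]1/[CH2:4][C:2](=O)[O:5]1>>CC(OC(C)(C)C)=[C:3]=[O:5].O=[C:2]=[CH2:4]`. The step drawn here, read from left to right, is a [2+2] cycloreversion of a 4-alkylidene beta-lactone to two ketenes. The left side is one molecule, with a four-membered ring of three carbons and one oxygen. The right side is two molecules, both ketenes. `CC(=[C:3]=[O:5])OC(C)(C)C` is built from C3, O5 and the substituted carbon from outside the ring. `[CH2:4]=[C:2]=O` is built from C2, its carbonyl oxygen and C4, which is its methylene end. Two bonds break, and they lie on opposite sides of the ring. C2-O5 is the ester single bond between the carbonyl carbon and the ring oxygen. C4-C3 is the carbon-carbon single bond between the methylene carbon and the alkene carbon. No atoms become bonded on the product side that were apart in the reactant. What is new there are two double bonds between atoms already joined: C4-C2 rises to a double bond, and O5-C3 rises to a double bond. O5 is bonded to two ring carbons on the left and to C3 alone on the right. C2 and C3 each stand between two double bonds on the product side. Geometries, harmonic frequencies and energies are all computed at B3LYP-D3(BJ)/def2-SVP in the gas phase; in this class one molecule becomes two; both reaction energies are differences between the separate, relaxed molecules of the two sides, product side less reactant side; free energies are for ideal gases at 298.15 K, each species at 1 atm. This step's reaction energy is 36.2 kcal/mol in electronic energy and 19.1 kcal/mol in free energy: a correction of -17.1 kcal/mol. The entropy term alone comes to -13.4 kcal/mol: two molecules move and turn freely where one did, and what was vibration is now free motion; the rest of the correction, -3.7 kcal/mol, is zero-point energy and thermal enthalpy. Across all classes, over 8,144 computed steps in which one molecule becomes two (none larger than 24 non-hydrogen atoms), -15.1 kcal/mol is the median correction, and from -17.1 kcal/mol to -13.3 kcal/mol lie four in five; for a step whose class is not counted, that gives: electronic reaction energy less 15.1 kcal/mol, margin 2.0 kcal/mol. That margin comes from the steps counted, most of which lose a small molecule, and does not hold for every class: many steps that split a molecule take off about 18 kcal/mol. In this class by itself 54 steps are counted: a median correction of -17.2 kcal/mol, with four in five from -17.7 kcal/mol to -16.9 kcal/mol; this step's own correction lies inside that range. The finer rule puts the reaction energy in free energy of a further step of the class at its electronic reaction energy less 17.2 kcal/mol, margin 0.5 kcal/mol, as far as that range reaches from the median; what the margin covers is the correction's spread, not the error of a reaction energy. Here the rule by the count of molecules yields 21.1 kcal/mol and the calculation 19.1 kcal/mol: a gap of 2.0 kcal/mol, inside that rule's margin of 2.0 kcal/mol. Worked with the class's median, 36.2 kcal/mol less 17.2 kcal/mol comes to 19.0 kcal/mol, 0.1 kcal/mol from the computed 19.1 kcal/mol, inside the class's margin of 0.5 kcal/mol; here the class's rule comes nearer.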